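`F[C:11]1=[CH:7][C@@H:4]2[CH:8]=[CH:3][C@H:9]1[CH2:1][CH2:10]2`

The bonds in question are C4-C10 and C9-C1, in this reaction: `F[C:11]1=[CH:7][C@@H:4]2[CH:8]=[CH:3][C@H:9]1[CH2:1][CH2:10]2>>F[c:11]1[cH:7][cH:4][cH:8][cH:3][cH:9]1.[CH2:1]=[CH2:10]`. As drawn, from left to right, this step is a retro-Diels-Alder loss of an alkene from a bicyclooctadiene to an arene. On the left stands one molecule, `F[C:11]1=[CH:7][C@@H:4]2[CH:8]=[CH:3][C@H:9]1[CH2:1][CH2:10]2`: a six-membered carbon ring with double bonds C7-C11 and C3-C8, spanned between C4 and C9 by a two-carbon bridge of the methylene groups C1 and C10. On the right stand two molecules, fluorobenzene, `F[c:11]1[cH:7][cH:4][cH:8][cH:3][cH:9]1`, and ethene, `[CH2:1]=[CH2:10]`. C4-C10 breaks and C9-C1 breaks, and these two cuts free the bridge from the bridgehead carbons C4 and C9. No pair of atoms unjoined on the left is joined on the right. C1-C10 rises to a double bond, and that pair of carbons is the ethene. C4-C7, C4-C8, C11-C9 and C9-C3, drawn single on the left, gain double-bond character in the benzene ring. The fluorine sits on C11, next to the bridgehead C9. C4 and C9 each hold one hydrogen, and C1 and C10 hold two each. Geometries, harmonic frequencies and energies are all computed at B3LYP-D3(BJ)/def2-SVP in the gas phase; a reaction energy here is the product side's energy less the reactant side's, taken between the separate, relaxed molecules of the two sides; the class is one in which one molecule becomes two. In electronic energy the reaction energy is -4.4 kcal/mol, with zero-point energy -9.0 kcal/mol: this step's correction comes to -4.6 kcal/mol. Splitting one molecule into two turns some vibrations into free motion; each vibration holds zero-point energy even at absolute zero, and the product side carries less of that energy. Leaving the class aside and counting all 8,144 computed steps in which one molecule becomes two, none larger than 24 non-hydrogen atoms, the corrections centre on a median of -3.8 kcal/mol, with four in five between -5.0 kcal/mol and -2.4 kcal/mol; for any such step of a class not counted here: take 3.8 kcal/mol off its electronic reaction energy; margin 1.4 kcal/mol. Counting this class alone, 149 steps give a median correction of -4.4 kcal/mol, four in five between -4.9 kcal/mol and -3.6 kcal/mol; this step lies inside that range. The reaction energy with zero-point energy of a further step of this class is estimated by its electronic reaction energy less 4.4 kcal/mol, the margin being 0.8 kcal/mol, as far as that range reaches from the median; the two margins come from how far the corrections scatter; the error of the level itself is in neither. The coarser rule, worked on this step, gives -8.2 kcal/mol where the calculation has -9.0 kcal/mol: 0.8 kcal/mol apart, inside the coarser rule's margin of 1.4 kcal/mol. By the class's median, -4.4 kcal/mol less 4.4 kcal/mol, the estimate for this step is -8.8 kcal/mol: a gap of 0.2 kcal/mol to the computed -9.0 kcal/mol, inside the class's margin of 0.8 kcal/mol; of the two the class's rule lands nearer.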